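Question: how high is the barrier for the addition of `C=C/C=C/OC(C)=O` to `N#C/C=C\C#N`, and what do the different ways of quoting it amount to?

Start with the groups as drawn. In `CC(=O)O/[CH:7]=[CH:1]/[CH:8]=[CH2:3]` the chain C7, C1, C8, C3 carries an acetoxy group through its oxygen on C7, and C3 is an unsubstituted methylene end. In `N#C/[CH:5]=[CH:9]\C#N` both C5 and C9 bear a cyano group, on the same side of the double bond. The bonds C3-C5 and C7-C9 form. C3-C8, C1-C7 and C5-C9 each drop to a single bond, and C8-C1 rises to a double bond. The product `CC(=O)O[C@@H]1C=CC[C@@H](C#N)[C@H]1C#N` is a cyclohexene. At the transition state the reacting atoms form a ring of six atoms, in the exo arrangement.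

The forecaster reasoned that the ester oxygen on C7 acts as a donor and that the two cyano groups act as acceptors. It reasoned that this pairing should narrow the orbital gap between the two molecules. The barrier was therefore expected to lie below that of an unactivated hydrocarbon pair. For the reaction energy, the forecaster argued that two pi bonds are traded for two sigma bonds in an unstrained ring, so the step should release a great deal of energy.

Now the convention: what follows is electronic energy at ωB97M-V/def2-TZVP on geometries from B3LYP-D3(BJ)/def2-SVP in the gas phase wherever nothing else is named, with each barrier counted from the separated molecules. The saddle point comes out with a barrier of 17.7 kcal/mol in electronic energy above the separated molecules at ωB97M-V/def2-TZVP//B3LYP-D3(BJ)/def2-SVP in the gas phase. On this height, the blind forecast of 17.0 kcal/mol for the barrier in electronic energy above the separated molecules at ωB97M-V/def2-TZVP//B3LYP-D3(BJ)/def2-SVP in the gas phase came out 0.7 kcal/mol too low, which counts as a hit. Product and starting molecules are separated by a reaction energy of -48.6 kcal/mol in electronic energy between the separate, relaxed molecules of the two sides at ωB97M-V/def2-TZVP//B3LYP-D3(BJ)/def2-SVP in the gas phase. The blind forecast of -41.0 kcal/mol for the reaction energy in electronic energy between the separate, relaxed molecules of the two sides at ωB97M-V/def2-TZVP//B3LYP-D3(BJ)/def2-SVP in the gas phase came out 7.6 kcal/mol too high.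

Next, the same saddle point in the other kinds of energy. With the vibrational ground state included, going from electronic energy to electronic energy with zero-point energy at B3LYP-D3(BJ)/def2-SVP in the gas phase raises the barrier, counted from the separated molecules, by 1.8 kcal/mol. The enthalpy of activation is the difference in enthalpy between the transition state and the starting molecules, that is, electronic energy with zero-point and thermal terms included. For this step, going from electronic energy to enthalpy at B3LYP-D3(BJ)/def2-SVP in the gas phase moves the barrier, counted from the separated molecules, by 0.9 kcal/mol, which counts as about the same. The free energy is the next kind: going from electronic energy to free energy (harmonic, 1 atm) at B3LYP-D3(BJ)/def2-SVP in the gas phase raises the barrier, counted from the separated molecules, by 15.1 kcal/mol. The calculation then has a barrier of 32.8 kcal/mol in free energy (harmonic, 1 atm) above the separated molecules at ωB97M-V/def2-TZVP//B3LYP-D3(BJ)/def2-SVP in the gas phase. Treating the low modes after Grimme yields a barrier of 33.4 kcal/mol in free energy (low modes after Grimme, 1 atm) above the separated molecules at ωB97M-V/def2-TZVP//B3LYP-D3(BJ)/def2-SVP in the gas phase. Changing the standard state of that treatment leads to a barrier of 31.5 kcal/mol in free energy (low modes after Grimme, 1 M) above the separated molecules at ωB97M-V/def2-TZVP//B3LYP-D3(BJ)/def2-SVP in the gas phase. The harmonic treatment in the same standard state leaves a barrier of 30.9 kcal/mol in free energy (harmonic, 1 M) above the separated molecules at ωB97M-V/def2-TZVP//B3LYP-D3(BJ)/def2-SVP in the gas phase.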